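Student: What does it take to run `C=[C:3](/[N:6]=[C:1](/C)[NH2:5])[CH:7](C)C>>C[CH2:7]C.[H]/[N:5]=[C:1](\C)[N:6]=[C:3]=C`, and how does the step go?

Tutor: Looking only at these structures, the forecaster thought at once of a concerted elimination of propane. It reasoned that H5 would pass from N5 to C7 across a ring of six atoms.

Let us read what is drawn. C7 is the central carbon of the isopropyl group, and it is bonded to C3. C3 also carries a methylene end and N6. N6 is bonded to C1, and C1 carries a methyl group and N5, which holds H5. Counting round from C7 through C3, N6, C1, N5 and H5 gives the six atoms of that ring. Comparing the two sides of the reaction, C7-H5 forms, N5-H5 breaks and C7-C3 breaks. C1-N5 rises to a double bond, C1-N6 drops to a single bond and C3-N6 rises to a double bond.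

The forecaster reasoned that a strong carbon-carbon bond and a nitrogen-hydrogen bond would be traded for a carbon-hydrogen bond and a cumulated carbon-nitrogen double bond. It judged that trade to be the least favourable direction for such a step. The step should therefore be clearly endothermic, and the barrier should be high. The forecaster concluded that a profile of this kind would put the transition state late. The C7-C3 bond should by then be stretched well beyond a normal single bond, and H5 should be well on its way to C7.

In the calculation, barriers are counted from the minimum at the reactant end of the path; unless something else is named they are given in electronic energy, in the gas phase, at ωB97M-V/def2-TZVP//B3LYP-D3(BJ)/def2-SVP. The path runs in one stage, with a single imaginary frequency of 1525i cm-1. The whole step costs a reaction energy of 34.0 kcal/mol in electronic energy between the minima at the two ends of the path at ωB97M-V/def2-TZVP//B3LYP-D3(BJ)/def2-SVP in the gas phase. For the climb itself, on the geometries optimised at B3LYP-D3(BJ)/def2-SVP, the saddle point's and those of the minima on both sides, the barrier in electronic energy above the minimum at the reactant end of the path in the gas phase comes to 71.4 kcal/mol at B3LYP-D3(BJ)/def2-SVP, 75.4 kcal/mol at M06-2X/def2-TZVP and 76.0 kcal/mol at ωB97M-V/def2-TZVP. The blind forecast of 58.0 kcal/mol for the barrier in electronic energy above the minimum at the reactant end of the path at ωB97M-V/def2-TZVP//B3LYP-D3(BJ)/def2-SVP in the gas phase came out 18.0 kcal/mol too low.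

Now follow the hydrogen in transit. H5 sits on N5, with N5-H5 measuring 1.01 Å at the reactant end of the path, and ends on C7, with C7-H5 measuring 1.10 Å at the product end of the path. The optimised structure between those ends has N5-H5 measuring 1.37 Å at the transition state and C7-H5 measuring 1.34 Å. The forecast of 1.45 Å for C7-H5 came out 0.11 Å too long.

Next comes the carbon-carbon bond, which shows C7-C3 measuring 1.52 Å at the reactant end of the path and C7-C3 measuring 2.17 Å at the transition state. The forecast of 2.20 Å for C7-C3 came out 0.03 Å too long, which counts as a hit.

Which of these bonds moves in the imaginary mode? Of the stretching of the three forming and breaking bonds in the imaginary mode, N5-H5 makes up 52%; of the stretching of the three forming and breaking bonds in the imaginary mode, C7-H5 makes up 47%. Of the stretching of the three forming and breaking bonds in the imaginary mode, C7-C3 makes up 1%.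

To ask how far each bond has come, we need a measure: the bond orders are of Wiberg's kind, in the IAO basis and the charges are IAO charges, at B3LYP-D3(BJ)/def2-SVP. The three bonds that form or break have a C7-H5 bond order of 0.44 at the transition state, an N5-H5 bond order of 0.39 and a C7-C3 bond order of 0.35. The three remaining bonds of the ring have a C1-N5 bond order of 1.54, a C1-N6 bond order of 1.29 and a C3-N6 bond order of 1.54. One carbon of the breaking bond carries -0.08 e on C7 at the reactant end of the path and -0.23 e on C7 at the transition state. The other carries 0.12 e on C3 at the reactant end of the path and 0.19 e on C3 at the transition state.

Now put the bond orders on a common scale. C7-H5 has made 47% of its change in bond order, and N5-H5 has made 57% of its change in bond order. C7-C3 has made 64% of its change in bond order. On average the three forming and breaking bonds stand at 56% of their change in bond order. The blind forecast that the transition state would be late does not hold: the saddle point is central.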